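On seeing `C1(=O)C(=C(O)C(c2ccccc12)=O)C[CH:8]=[O:9].C1[C@H]([N:7](CC1)[C:5]1=[CH:6]CCCC1)[C:3](=O)[OH:4]>>C1C/[N+:7](=[C:5]2/[C@H:6](CCCC2)[C@@H:8]([OH:9])CC2=C(C(c3ccccc3C2=O)=O)O)[C@@H](C1)[C:3](=O)[O-:4]` the forecaster thought that the enamine carbon C6 would attack the aldehyde carbon C8 and that the acid would hand H4 from O4 to O9 in the same step.

As drawn, the step is an addition of a proline enamine to an aldehyde.

Read the drawing plainly. In the substrate, C8 carries a double bond to O9, and a methylene group joins C8 to a ring bearing two ketone carbonyls and a hydroxyl group. The cyclohexanone proline enamine has N7 on C5, a double bond between C5 and C6, and a carboxylic acid in which O4 carries H4. In the product, C8-C6 is a new bond and O9 carries the former H4 as a secondary alcohol. H4-O4 breaks, leaving a negative charge on O4. C5-C6 turns into a single bond, N7-C5 rises to a double bond, and N7 bears a positive charge. O9-C8 becomes a single bond.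

The forecaster reasoned that a bare alkoxide would be very costly here. Nothing would support separated charge, so the proton should have to move far enough to neutralise the charge developing on O9. The forecaster expected the electronic energy of the transition state to lie close to that of the separated molecules, perhaps a little below. It reasoned that attraction between the two large partners would hold that energy down. Bringing the two molecules together should cost free energy, and the forecaster judged that this cost would make up the barrier.

For the proton, the forecaster expected H4 near the middle of its transfer because charge on O9 should build as C8-C6 forms. The acid oxygen was thought to be the weaker base; the forecaster reasoned that the transfer should stay somewhat less advanced than the carbon-carbon bond formation. The forecaster expected H4 to sit slightly closer to O4, with H4-O4 stretched.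

Now to the calculation.

OrbMol v2 (a neural network potential) supplied both geometries and energies. Barriers start from the separated molecules, as gas-phase free energy (low modes treated after Grimme, 1 atm and 298 K), save where noted.

The step has a barrier of 22.9 kcal/mol. The blind forecast of 14.0 kcal/mol for the barrier was 8.9 kcal/mol too low. The energy balance of the step is an 8.2 kcal/mol reaction energy between the separated, relaxed molecules of the two sides. The path began from one initial conformer.

At the new carbon-carbon bond, the product shows a C8-C6 length of 1.57 Å at the product end of the path, and the saddle point shows C8-C6 at 1.95 Å in the transition state. The Wiberg bond orders are those of GFN2-xTB. Around the enamine, the saddle point has C8-C6 with a bond order of 0.47 in the transition state, C5-C6 with a bond order of 1.32 and N7-C5 with a bond order of 1.37. Around the aldehyde oxygen and the acid group, it has O9-C8 with a bond order of 1.42 and O4-C3 with a bond order of 1.27. For the two bonds to the proton, it has O9-H4 with a bond order of 0.19 and H4-O4 with a bond order of 0.64.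

On the alcohol side, the product shows O9-H4 of length 0.99 Å at the end of the path, and the saddle point shows O9-H4 measuring 1.43 Å in the transition state. The forecast of 1.30 Å for O9-H4 ended up 0.13 Å too short. On the acid side, the reactant shows an H4-O4 separation of 0.98 Å in the path's first minimum, and the saddle point shows H4-O4 at 1.05 Å at the transition state. The guess of 1.15 Å for H4-O4 turned out 0.10 Å too long. The potential stands in for ωB97M-V in def2-TZVPD. A correction fitted to DFT on steps of this kind lowered the energy of the saddle point by three tenths of a kcal/mol.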